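The trifluoromethyl member: `FC(F)(F)[C:8]#[N+:9][S-:5].COC[C:4](c1ncco1)=[O:2]>>COC[C@:4]1(c2ncco2)[S:5][N:9]=[C:8](C(F)(F)F)[O:2]1`. The hydrogen member: `[CH:8]#[N+:9][S-:5].COC[C:4](c1ncco1)=[O:2]>>COC[C@:4]1(c2ncco2)[S:5][N:9]=[CH:8][O:2]1`.

The two reactions shown share their class: either one, taken from left to right as drawn, is a 1,3-dipolar cycloaddition of a nitrile sulfide to a carbonyl group.

Same in both: the ketone partner, with carbonyl carbon C4 and carbonyl oxygen O2, and a methoxymethyl group and an oxazole ring on C4. On the left-hand side it stands beside a nitrile sulfide, a chain of C8, N9 and S5, with C8 triply bonded to N9, a formal plus charge on N9 and a formal minus charge on S5. The right-hand side is one molecule with a new five-membered ring of C4, O2, C8, N9 and S5, and the formal charges are gone. Two bonds form, the same two in both reactions: C8-O2 and S5-C4. No bond breaks outright. C8-N9 drops to a double bond. O2-C4 drops to a single bond. C4 now carries four different substituents, and each reaction is drawn with one configuration there.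

The one thing changed is the group on C8: a trifluoromethyl group in the trifluoromethyl member, a hydrogen atom in the hydrogen member. On the left-hand side that group stands directly on C8, the carbon end of the nitrile sulfide and an atom whose bonds change. On the right-hand side it is on C8 again, now a ring atom between O2 and N9. C4 and S5 lie two ring bonds from C8.

The same structures, optimised at B3LYP-D3(BJ)/def2-SVP, are used for both kinds of energy, and the harmonic frequencies come from that level; lower means more negative or less positive, and a lower member is named only where the two differ by more than 1.0 kcal/mol; for both members the reaction energy is taken between the separate, relaxed molecules of the two sides, right-hand side less left-hand side; neither the level nor the medium changes: each number is a reaction energy at B3LYP-D3(BJ)/def2-SVP in the gas phase; the conditions behind a free energy are an ideal gas at 1 atm for each molecule, and 298.15 K; a product that is one molecule has less free motion than the two reactants had, and only the free energy counts that loss of entropy.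

In electronic energy, -36.8 kcal/mol is computed as the reaction energy of the trifluoromethyl member, -33.0 kcal/mol as that of the hydrogen member; the difference comes to 3.8 kcal/mol, and the lower value belongs to the trifluoromethyl member.

For the reaction energy in free energy the calculation returns -20.1 kcal/mol for the trifluoromethyl member and -17.1 kcal/mol for the hydrogen member, so that the trifluoromethyl member lies 3.0 kcal/mol lower.

The difference, the hydrogen member's reaction energy less the trifluoromethyl member's, is what a formal exchange would cost or give: the hydrogen member's reaction forwards together with the trifluoromethyl member's backwards.

The step from electronic energy to free energy changes the reaction energy of the trifluoromethyl member by +16.7 kcal/mol and that of the hydrogen member by +15.9 kcal/mol; the difference between the two changes by 0.8 kcal/mol, from +3.8 kcal/mol to +3.0 kcal/mol.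

For this class the count runs over 38 pairs, which draw on 36 reactions: signs aside, the median is 16.7 kcal/mol for a reaction energy's shift and 0.9 kcal/mol for a difference's change, and 1.1 kcal/mol bounds the change in eight pairs out of ten; of 31 pairs with a lower member in electronic energy, that member is still the lower in free energy in 30, the other one in none, and the call is too close in 1; this pair is one of the pairs counted for the class.

In the case of one more pair from this class, take the difference in free energy to be its value in electronic energy: within 1.1 kcal/mol of that value eight times out of ten; the lower member stays the lower in 30 of 31 pairs that can be ranked; for a single reaction energy the median shift is 16.7 kcal/mol: at least twice a difference's 0.9 kcal/mol; whether the harmonic treatment is right in itself, these counts do not say.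

The rule, applied to this pair, misses by 0.8 kcal/mol, within the 1.1 kcal/mol allowed; the ranking is the same both times: the trifluoromethyl member lies lower in electronic energy and in free energy.

How often such an estimate holds was counted on some computed cases of the class; for further cases it may hold less often.

On the same geometries the more reliable ωB97M-V/def2-TZVP gives electronic reaction energies of -46.4 kcal/mol for the trifluoromethyl member and -40.3 kcal/mol for the hydrogen member.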